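On the left of `C[C@@H:9]1[CH:8]=[C:3](CC#N)[CH2:2][C:7]1=[O:1]>>C/[CH:9]=[CH:8]\[C:3](CC#N)=[CH2:2].[C-:7]#[O+:1]`, a methyl group and a hydrogen sit on C9, one hydrogen sits on C8, a cyanomethyl group sits on C3, two hydrogens sit on C2, and C7 bears the oxygen O1 beside its two ring neighbours.

The step drawn here, read from left to right, is a cheletropic loss of carbon monoxide from a cyclic ketone to a diene.

What is the reactant? The reactant `C[C@@H:9]1[CH:8]=[C:3](CC#N)[CH2:2][C:7]1=[O:1]` is a ring of five carbon atoms with a ketone in it. Its atoms run C9, C8, C3, C2, C7 and back to C9. The ketone carbon C7 lies between C9 and C2, and the one carbon-carbon double bond of the ring joins C8 and C3. C9 is the stereocentre as drawn, and C2 is a methylene group between C3 and C7. The cyano group is attached through a methylene group to C3, and none of its bonds changes.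

Which bonds are lost? Two bonds break, C9-C7 and C2-C7, and these are the two ring bonds at the ketone carbon. C7 then bears O1 alone, and C7-O1 rises to a triple bond in `[C-:7]#[O+:1]`, drawn with a formal negative charge on C7 and a formal positive charge on O1.

What is new in the carbon chain? C9-C8 rises to a double bond, C3-C2 rises to a double bond, and C8-C3 drops to a single bond. The ring is gone: `[CH2:2]=[C:3](/[CH:8]=[CH:9]\C)CC#N` is an open-chain diene with C2 as a methylene end, and its C9-C8 double bond is drawn with the methyl group and C3 cis.

On geometries from B3LYP-D3(BJ)/def2-SVP throughout: electronic energies in the gas phase, with barriers from the reactant at its lowest located minimum. This step's barrier reads 58.2 kcal/mol at M06-2X/def2-TZVP and 60.5 kcal/mol at ωB97M-V/def2-TZVP, a move by +2.3 kcal/mol. Among the 378 steps of its class computed alike the median move is +2.4 kcal/mol; between +2.0 kcal/mol and +2.7 kcal/mol lie eight of ten: this step lies inside that span. Add the class's median to a barrier at M06-2X/def2-TZVP: in eight of ten or more of these steps the sum lay within 0.4 kcal/mol of the barrier at ωB97M-V/def2-TZVP; on a next step of the class allow for as much. For this step the sum is 60.6 kcal/mol and the barrier at ωB97M-V/def2-TZVP 60.5 kcal/mol: 0.1 kcal/mol apart, within the allowance.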